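`C1CC1[CH2:7][OH:6].C[C:2](CF)=[O:1]`

Notes to self on this one. Start with the alcohol: C7 bears O6, a three-membered carbon ring and two hydrogens, one of them H7, and O6 carries H6. On the other partner, C2 is the carbonyl carbon, double-bonded to O1, with a methyl group and a fluoromethyl group on it. The step as drawn: `C1CC1[CH2:7][OH:6].C[C:2](CF)=[O:1]>>C1CC1[CH:7]=[O:6].C[C@@H:2](CF)[OH:1]`. As drawn, from left to right, this step is an uncatalysed transfer of two hydrogens from an alcohol to a carbonyl group.

Reading the bonds off the two sides: H7-C7 breaks and H7-C2 forms; O6-H6 breaks and H6-O1 forms. C7-O6 gains double-bond character and C2-O1 drops to a single bond. On the right, C2 carries four different groups: methyl, fluoromethyl, hydroxyl and the former H7.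

So the open questions for this step are about energy. How high does its saddle point stand above the two separated molecules? How far does that number differ from one level of theory to another? And how far does the reaction energy differ across the same levels?

Geometries come first: the saddle point and the minima on both sides were optimised at B3LYP-D3(BJ)/def2-SVP, and every other level here is a single point on those geometries. What follows is electronic energy at B3LYP-D3(BJ)/def2-SVP in the gas phase, with each barrier counted from the separated molecules, wherever nothing else is named.

The geometry's own level gives a barrier of 19.2 kcal/mol at B3LYP-D3(BJ)/def2-SVP in the gas phase, in electronic energy, above the separated molecules. The first single point comes to a barrier of 21.5 kcal/mol at PBE0-D3(BJ)/def2-TZVP//B3LYP-D3(BJ)/def2-SVP in the gas phase, in electronic energy, above the separated molecules. The second single point, on those same geometries, comes to a barrier of 27.5 kcal/mol at ωB97X-D/6-311+G(d,p)//B3LYP-D3(BJ)/def2-SVP in the gas phase, in electronic energy, above the separated molecules.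

Now the whole step, from one side to the other. The calculation has a -2.9 kcal/mol reaction energy at B3LYP-D3(BJ)/def2-SVP in the gas phase, in electronic energy, between the separate, relaxed molecules of the two sides. The first single point has a -1.8 kcal/mol reaction energy at PBE0-D3(BJ)/def2-TZVP//B3LYP-D3(BJ)/def2-SVP in the gas phase, in electronic energy, between the separate, relaxed molecules of the two sides. The second has a -1.7 kcal/mol reaction energy at ωB97X-D/6-311+G(d,p)//B3LYP-D3(BJ)/def2-SVP in the gas phase, in electronic energy, between the separate, relaxed molecules of the two sides.

Back to the barrier, taking each single point against the geometry's own level, in the same order. From B3LYP-D3(BJ)/def2-SVP to PBE0-D3(BJ)/def2-TZVP//B3LYP-D3(BJ)/def2-SVP the barrier, counted from the separated molecules, rises by 2.3 kcal/mol; both barriers are in electronic energy in the gas phase. For the second single point, from B3LYP-D3(BJ)/def2-SVP to ωB97X-D/6-311+G(d,p)//B3LYP-D3(BJ)/def2-SVP the barrier, counted from the separated molecules, rises by 8.3 kcal/mol; both barriers are in electronic energy in the gas phase.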